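`[CH2:6]=[CH2:2].NO[CH:3]([OH:5])[C:4](=O)O`

On one side stands ethene, with C2 and C6 joined by a double bond and two hydrogens on each; on the other stands a two-carbon acid whose C3 bears a hydroxyl group, an aminooxy group and one hydrogen, right next to the carboxylic acid carbon C4: `[CH2:6]=[CH2:2].NO[CH:3]([OH:5])[C:4](=O)O>>O=[C:4](O)[CH2:2][CH3:6].NO[CH:3]=[O:5]`. A class here gathers steps in which the same bonds change; in this step a carbon-carbon bond forms, a carbon-hydrogen bond forms, a carbon-carbon bond breaks, a hydrogen-oxygen bond breaks, a carbon-oxygen single bond becomes a double bond and a carbon-carbon double bond becomes a single bond; its fellow members are steps that start from two molecules, from a public data set, recomputed here. The class takes in which changing bonds share an atom and leaves out all else in a structure; in size the members go up to 10 non-hydrogen atoms. The aminooxy group is bonded to C3 through its oxygen, and its nitrogen carries two hydrogens. H5 is the hydroxyl hydrogen on O5, and C4 carries a carbonyl oxygen and a hydroxyl group of its own. Two bonds form: C6-H5 joins one ethene carbon to the hydroxyl hydrogen, and C2-C4 joins the other ethene carbon to the acid carbon. Two bonds break: H5-O5 and C4-C3. C3-O5 rises to a double bond, and C2-C6 drops to a single bond. At the saddle point the reacting atoms C6, H5, O5, C3, C4 and C2 form a ring of six atoms. The products are propanoic acid, in which C6 is now a methyl carbon and C2 a methylene carbon bearing the acid group, and a formyl compound, in which C3 is a carbonyl carbon bonded to the aminooxy oxygen. In this class two molecules meet at the saddle point; level, geometries and harmonic frequencies: B3LYP-D3(BJ)/def2-SVP, gas phase; both barriers count from the separated molecules. Vibrations keep half a quantum each even at absolute zero: the zero-point energy; its change on the way to the saddle point goes into the barrier. For this step the calculation gives 49.4 kcal/mol in electronic energy and 47.4 kcal/mol with zero-point energy: its correction is -2.0 kcal/mol. 67 steps of the class are counted: their median correction is -2.2 kcal/mol, and four of five run from -3.3 kcal/mol to -1.3 kcal/mol; this step's correction lies inside that range. An estimate for a further step of the class: its electronic barrier with 2.2 kcal/mol taken off, give or take 1.1 kcal/mol; at least four counted steps in five bear that out. Applied here the rule yields 47.2 kcal/mol, the calculation 47.4 kcal/mol; that leaves 0.2 kcal/mol, which is inside the margin. B3LYP-D3(BJ)/def2-SVP puts this step's electronic barrier too low: on the same geometries ωB97M-V/def2-TZVP gives 61.1 kcal/mol.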